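On seeing the two reactants, the forecaster thought at once of a group transfer around a ring, with the transfer of a whole methyl group as the part that would cost. The structures themselves are quickly described. The imine `N=[C:3]([CH3:8])[CH3:7]` carries two methyl groups on its carbon C3; one of them is C8, the other is C7 with the hydrogen H7. The aldehyde `CC[CH:5]=[O:4]` offers the carbonyl carbon C5 and the oxygen O4. In the products, `N=[C:3]=[CH2:7]` and `CC[CH:5]([OH:4])[CH3:8]`, the methyl carbon C8 sits on C5 and the former H7 sits on O4. Two bonds form, C5-C8 and O4-H7. Two bonds break, C8-C3 and C7-H7. In the drawn structures C7-C3 rises to a double bond, and C5-O4 drops to a single bond. The reacting atoms H7, C7, C3, C8, C5 and O4 make up a ring of six atoms at the transition state.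

The forecaster reasoned that a saturated carbon bound partly to two partners would have poor overlap with both. It reasoned that the carbon-carbon bond to be given up should be strong. It thought that turning the imine carbon into a cumulated centre would cost energy as well, and that the gain on the aldehyde side would only partly compensate. The forecaster concluded that the barrier should stand well beyond that of a transfer of hydrogen alone. The forecaster assumed a product side lying well above the reactants and inferred that the transition state should be late. The forecaster pictured the bond from C7 to H7 as substantially stretched at that point, and it expected the contact from O4 to H7 to be fairly short.

The saddle point and the energies are the RGD1 data set's: electronic energies at B3LYP-D3/TZVP in the gas phase, each side as the set optimised it, each molecule on its own. The set assigned the saddle point to this reaction with a trained classifier and reports no path followed from it at a DFT level. Bond orders (Wiberg, IAO basis) and IAO charges are ours, at B3LYP-D3(BJ)/def2-SVP on the set's geometries.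

The geometry of the ring comes first, beginning with the hydrogen and the carbon that gives it up. The optimised saddle point has a C7-H7 distance of 1.18 Å at the transition state. Against that value, the forecast of 1.40 Å for C7-H7 was 0.22 Å too long. On the oxygen side of the same hydrogen the structure shows an O4-H7 distance of 1.51 Å. The forecast of 1.20 Å for O4-H7 was 0.31 Å too short. The methyl carbon stands between its two partners, with a C8-C3 distance of 2.38 Å and a C5-C8 distance of 1.99 Å.

The bond orders describe the same picture in another currency. For the hydrogen transfer, C7-H7 stands at 29% of its change in bond order, and O4-H7 stands at 25% of its change in bond order. For the methyl transfer, C8-C3 stands at 74% of its change in bond order, and C5-C8 stands at 57% of its change in bond order. Between the two transfers the comparison can be stated bond by bond: at the transition state, C8-C3 is further along than C7-H7, and at the transition state, C5-C8 is further along than O4-H7. The two bonds of the ring that only change their order appear as C7-C3 with a bond order of 1.21 at the transition state and C5-O4 with a bond order of 1.38. Over the whole set, on average the four forming and breaking bonds stand at 46% of their change in bond order. As to where the saddle point stands between the two sides, the blind forecast that the transition state would be late does not hold: the transition state is central.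

The energies remain. Between reactants and products the data set has a 19.5 kcal/mol reaction energy. For the back reaction it gives a reverse barrier of 70.2 kcal/mol above the separate products. In the forward direction the saddle point corresponds to a barrier of 89.7 kcal/mol above the separate reactants. Here the blind forecast of 62.0 kcal/mol for the barrier was 27.7 kcal/mol too low.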